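`C[C:5]#[CH:9].C1CCC([S:8][OH:7])C1>>C[C:5](=[CH2:9])[S@:8](C1CCCC1)=[O:7]`

`C[C:5]#[CH:9].COc1cccc([S:8][OH:7])c1>>COc1cccc([S@:8]([C:5](C)=[CH2:9])=[O:7])c1`

As drawn, from left to right, either reaction is a syn addition of a sulfenic acid to an alkyne over five centres, giving the vinyl sulfoxide.

The single change between the two structures is the group on S8: a cyclopentyl ring in the cyclopentyl member, a 3-methoxyphenyl ring in the 3-methoxyphenyl member. This group stands directly on S8, an atom that gains a bond. The alkyne is the same in both members: propyne, with a methyl group on the internal carbon C5 and one hydrogen on the terminal carbon C9. The other partner is a sulfenic acid, in which S8 carries the oxygen O7 and O7 carries the hydrogen H7. In the cyclopentyl member, S8 is bonded to a carbon of a saturated five-membered ring. In the 3-methoxyphenyl member, S8 is bonded to a carbon of a benzene ring, and the methoxy group stands meta to that carbon. In both reactions O7-H7 breaks, while C9-H7 and C5-S8 form. C9-C5, a triple bond in the alkyne, is a double bond in the product, and S8-O7 goes from a single to a double bond as drawn. In each product C5 bears the methyl group and the sulfoxide sulfur S8, which keeps O7 and its ring group, and C9 is a methylene end.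

The barriers are given in electronic energy, in the gas phase; the zero of both barriers is the separated molecules; no lower barrier is named where the two lie within 1.0 kcal/mol; each structure is the one optimised at B3LYP-D3(BJ)/def2-SVP, whatever the level of its energy.

At B3LYP-D3(BJ)/def2-SVP the barrier is 7.5 kcal/mol for the cyclopentyl member and 6.4 kcal/mol for the 3-methoxyphenyl member; the gap is 1.1 kcal/mol, and the lower barrier is the 3-methoxyphenyl member's.

At B3LYP-D3(BJ)/def2-TZVP, the cyclopentyl member has a barrier of 9.3 kcal/mol and the 3-methoxyphenyl member one of 7.8 kcal/mol: the two lie 1.5 kcal/mol apart, and the 3-methoxyphenyl member has the lower barrier.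

Going from B3LYP-D3(BJ)/def2-SVP to B3LYP-D3(BJ)/def2-TZVP, the barrier of the cyclopentyl member moves by +1.8 kcal/mol, that of the 3-methoxyphenyl member by +1.4 kcal/mol; taken as the 3-methoxyphenyl member's barrier less the cyclopentyl member's, the gap is -1.1 kcal/mol at B3LYP-D3(BJ)/def2-SVP and -1.5 kcal/mol at B3LYP-D3(BJ)/def2-TZVP, a move of 0.4 kcal/mol.

With 212 pairs of 169 reactions of this class counted, a gap moves by 0.3 kcal/mol in the median where a barrier moves by 1.8 kcal/mol (sizes alone), and by 0.6 kcal/mol or less in eight pairs of ten; 99 of the pairs have a gap that is called at B3LYP-D3(BJ)/def2-SVP: at B3LYP-D3(BJ)/def2-TZVP the order is kept in 86 of these, turned round in none and too close to call in 13; this pair is among those counted.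

With a further pair of the class in view, the gap at B3LYP-D3(BJ)/def2-SVP carries over to B3LYP-D3(BJ)/def2-TZVP as it is, within 0.6 kcal/mol in eight cases of ten; against a gap's 0.3 kcal/mol, a barrier's own median move is 1.8 kcal/mol: twice as much or more; what is counted is what the change of level does to a pair's gap, not the error of either level.

The gap of this pair moves by 0.4 kcal/mol, which lies within the 0.6 kcal/mol that covers eight cases of ten; the pair's order holds: the 3-methoxyphenyl member has the lower barrier at B3LYP-D3(BJ)/def2-SVP and at B3LYP-D3(BJ)/def2-TZVP.

How often such an estimate holds was counted on some computed cases of the class; for further cases it may hold less often.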